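A: In `F[C:3]1=[CH:4]CCC[C@H:9]1[N:8]=[N+:2]=[N-:5]>>F[C:3]1=[CH:9]CCC[C@@H:4]1[N:5]=[N+:2]=[N-:8]`, N5-C4 has to form and N8-C9 has to break. As drawn, from left to right, this step is a [3,3]-sigmatropic shift of an allylic azide (Winstein rearrangement). The two sides of this step are mirror images of one molecule, which a drawing without stereo marks does not show: the step is degenerate.

B: What else has to change in the drawing, and what sits on the reacting atoms?

A: C9-C3 rises to a double bond and C3-C4 drops to a single bond. Fluorine sits on C3, which is bonded to both C4 and C9. C4 and C9 each carry one hydrogen, and three methylene groups link them. The drawn ring has six carbons.

B: The azide chain runs N8, N2, N5, with N8 on C9 and N5 at the open end. How long are N5-C4 and N8-C9 at the transition state?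

A: In the optimised structure, N5-C4 at the transition state, 2.15 Å, and N8-C9, 2.15 Å, are about the same. The two ends of the path have an N8-C9 distance of 1.49 Å at the reactant end of the path and an N5-C4 distance of 1.49 Å at the product end of the path.

B: Do the bond orders of those two bonds match at the transition state?

A: Here bond orders are Wiberg bond orders in the IAO basis and charges are IAO charges, at B3LYP-D3(BJ)/def2-SVP. The calculation has N5-C4 with a bond order of 0.33 at the transition state and N8-C9 with a bond order of 0.33.

B: And how far has each of them come? Do the forming and the breaking bond keep pace?

A: N5-C4 stands at 35% of its change in bond order. Beside it, N8-C9 stands at 65% of its change in bond order. Along the path N5-C4 lags behind N8-C9.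

B: N5-N2 and N2-N8 are drawn alike on both sides. What do their bond orders look like at the transition state?

A: The computed structure has N5-N2 with a bond order of 1.90 at the transition state and N2-N8 with a bond order of 1.90.

B: What about the charges on the two end nitrogens?

A: The starting structure has a charge of -0.19 e on N5 at the reactant end of the path and a charge of -0.30 e on N8. The computed saddle point has a charge of -0.31 e on N5 at the transition state and a charge of -0.31 e on N8.

B: Where between reactant and product does that saddle point lie, and how many stages does the path have?

A: On average the two forming and breaking bonds stand at 50% of their change in bond order, and the transition state is central. As for its shape, the path runs in one stage, with a synchronicity of 0.70 at the transition state.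

B: How high is the climb, and where does the step end?

A: For the climb, what follows is electronic energy at ωB97M-V/def2-TZVP on geometries from B3LYP-D3(BJ)/def2-SVP in the gas phase wherever nothing else is named, with each barrier counted from the reactant at its lowest located minimum. The calculation gives a barrier of 28.5 kcal/mol in electronic energy above the reactant at its lowest located minimum at ωB97M-V/def2-TZVP//B3LYP-D3(BJ)/def2-SVP in the gas phase. The step closes with a reaction energy of 0.0 kcal/mol in electronic energy between the separate, relaxed molecules of the two sides at ωB97M-V/def2-TZVP//B3LYP-D3(BJ)/def2-SVP in the gas phase.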